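In `N#CC[C:7]#[N+:5][S-:6].C[C:1](C)=[N:3]C(F)(F)F>>C[C:1]1(C)[S:6][N:5]=[C:7](CC#N)[N:3]1C(F)(F)F`, C7 of the first molecule bears a methylene group that carries a cyano group, and N5 stands between C7 and S6, with a formal plus charge on N5 and a formal minus charge on S6. In the second molecule, C1 bears two methyl groups and N3 bears a trifluoromethyl group. Two new bonds form, C7-N3 and S6-C1. C7-N5 drops to a double bond, and N3-C1 drops to a single bond. The product is a five-membered ring.

As drawn, from left to right, this step is a 1,3-dipolar cycloaddition of a nitrile sulfide to an imine.

How high is the barrier of this step? Which kind of energy does that number belong to, and from which starting point is it counted? To begin with one convention: barriers are counted from the separated molecules; unless something else is named they are given in electronic energy, in the gas phase, at ωB97M-V/def2-TZVP//B3LYP-D3(BJ)/def2-SVP. On that footing the step faces a 2.2 kcal/mol barrier in electronic energy above the separated molecules at ωB97M-V/def2-TZVP//B3LYP-D3(BJ)/def2-SVP in the gas phase.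

What does the zero-point energy make of this? With it the calculation arrives at a 3.4 kcal/mol barrier in electronic energy with zero-point energy above the separated molecules at ωB97M-V/def2-TZVP//B3LYP-D3(BJ)/def2-SVP in the gas phase.

And the enthalpy? Next comes a 2.8 kcal/mol barrier in enthalpy above the separated molecules at ωB97M-V/def2-TZVP//B3LYP-D3(BJ)/def2-SVP in the gas phase.

Where does the free energy stand? The harmonic treatment places the step at a 17.3 kcal/mol barrier in free energy (harmonic, 1 atm) above the separated molecules at ωB97M-V/def2-TZVP//B3LYP-D3(BJ)/def2-SVP in the gas phase.

How are the soft vibrations handled? The treatment of low modes after Grimme gives each vibration an entropy between that of a harmonic oscillator and that of a free rotor, nearer the rotor the softer the vibration, while zero-point energy and enthalpy stay harmonic. This treatment yields a 17.8 kcal/mol barrier in free energy (low modes after Grimme, 1 atm) above the separated molecules at ωB97M-V/def2-TZVP//B3LYP-D3(BJ)/def2-SVP in the gas phase.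

What does the standard state change? The harmonic route now gives a 15.4 kcal/mol barrier in free energy (harmonic, 1 M) above the separated molecules at ωB97M-V/def2-TZVP//B3LYP-D3(BJ)/def2-SVP in the gas phase. The route after Grimme gives a 15.9 kcal/mol barrier in free energy (low modes after Grimme, 1 M) above the separated molecules at ωB97M-V/def2-TZVP//B3LYP-D3(BJ)/def2-SVP in the gas phase.

From where else can the count start? A second starting point gives a 13.3 kcal/mol barrier in electronic energy above the complex of the two partners at ωB97M-V/def2-TZVP//B3LYP-D3(BJ)/def2-SVP in the gas phase. Beside it stands a 15.8 kcal/mol barrier in free energy (low modes after Grimme, 1 M) above the complex of the two partners at ωB97M-V/def2-TZVP//B3LYP-D3(BJ)/def2-SVP in the gas phase.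

Where does the step lead? The step has a reaction energy in electronic energy between the minima at the two ends of the path at B3LYP-D3(BJ)/def2-SVP in the gas phase that comes to -29.2 kcal/mol. It also has a reaction energy in electronic energy between the minima at the two ends of the path at ωB97M-V/def2-TZVP//B3LYP-D3(BJ)/def2-SVP in the gas phase that comes to -36.0 kcal/mol.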